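When one saddle point can be quoted as several barriers, which number belongs to this step?

Look at the drawing: `Cl/[CH:5]=[CH:4]/[CH:7]=[CH2:9].CS(=O)(=O)[C:1]#[C:8]c1ccccc1>>CS(=O)(=O)[C:1]1=[C:8](c2ccccc2)[C@H:5](Cl)[CH:4]=[CH:7][CH2:9]1`. In the chlorinated molecule, C5 carries the chlorine and ends a chain of alternating double and single bonds that runs through C4 and C7 to the bare methylene end, C9. In the alkyne, C1 carries the methylsulfonyl group and C8 carries a phenyl group. Two bonds form, C9-C1 and C5-C8, and a six-membered ring closes. C7-C4 rises to a double bond. C9-C7 drops to a single bond, C4-C5 drops to a single bond, and C1-C8 drops to a double bond.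

As drawn, from left to right, this step is a Diels-Alder reaction with an alkyne as the dienophile. A second start with the sulfonyl group turned by a quarter turn about its bond to the alkyne carbon led to another saddle point, higher in electronic energy (b3lyp-d3bj with def2-svp), so the saddle point given here is the lower of the two found, and its barrier is not shown to be the lowest.

The forecaster reasoned that the methylsulfonyl group would withdraw strongly from the alkyne and lower its vacant orbital. The forecaster argued that the linear alkyne would have to bend on the way to the saddle point. The forecaster assumed that the diene would pay a price to reach its s-cis conformer. For the reaction energy, the forecaster reasoned that trading pi bonds for two sigma bonds would make the step strongly exothermic.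

Now we need a convention. Unless something else is named, an energy here is an electronic energy at ωB97M-V/def2-TZVP on geometries from B3LYP-D3(BJ)/def2-SVP in the gas phase and a barrier is counted from the separated molecules. The calculation arrives at a barrier of 13.9 kcal/mol at ωB97M-V/def2-TZVP//B3LYP-D3(BJ)/def2-SVP in the gas phase, in electronic energy, above the separated molecules. On the height of the climb, the blind forecast of 20.0 kcal/mol for the barrier in electronic energy above the separated molecules at ωB97M-V/def2-TZVP//B3LYP-D3(BJ)/def2-SVP in the gas phase was 6.1 kcal/mol too high.

Keep the saddle point and change the kind of energy. With zero-point energy, the calculation has a barrier of 15.0 kcal/mol at ωB97M-V/def2-TZVP//B3LYP-D3(BJ)/def2-SVP in the gas phase, in electronic energy with zero-point energy, above the separated molecules. Enthalpy comes next, with a barrier of 14.5 kcal/mol at ωB97M-V/def2-TZVP//B3LYP-D3(BJ)/def2-SVP in the gas phase, in enthalpy, above the separated molecules. The barrier, counted from the separated molecules, moves by 0.6 kcal/mol when enthalpy takes the place of electronic energy at B3LYP-D3(BJ)/def2-SVP in the gas phase: the two values count as about the same. Free energy brings a barrier of 28.7 kcal/mol at ωB97M-V/def2-TZVP//B3LYP-D3(BJ)/def2-SVP in the gas phase, in free energy (harmonic, 1 atm), above the separated molecules. The barrier, counted from the separated molecules, rises by 14.8 kcal/mol when free energy (harmonic, 1 atm) takes the place of electronic energy at B3LYP-D3(BJ)/def2-SVP in the gas phase. Treating the low modes after Grimme gives a barrier of 29.4 kcal/mol at ωB97M-V/def2-TZVP//B3LYP-D3(BJ)/def2-SVP in the gas phase, in free energy (low modes after Grimme, 1 atm), above the separated molecules. The barrier, counted from the separated molecules, rises by 15.5 kcal/mol when free energy (low modes after Grimme, 1 atm) takes the place of electronic energy at B3LYP-D3(BJ)/def2-SVP in the gas phase.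

The standard state names the reference amount of each species that a free energy refers to: a fixed pressure for a gas, a fixed concentration for dissolved molecules. The harmonic treatment on the concentration reference gives a barrier of 26.8 kcal/mol at ωB97M-V/def2-TZVP//B3LYP-D3(BJ)/def2-SVP in the gas phase, in free energy (harmonic, 1 M), above the separated molecules. With the Grimme treatment of the low modes, the same reference gives a barrier of 27.5 kcal/mol at ωB97M-V/def2-TZVP//B3LYP-D3(BJ)/def2-SVP in the gas phase, in free energy (low modes after Grimme, 1 M), above the separated molecules. The barrier, counted from the separated molecules, rises by 13.6 kcal/mol when free energy (low modes after Grimme, 1 M) takes the place of electronic energy at B3LYP-D3(BJ)/def2-SVP in the gas phase.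

Now the structures stay put and the method changes. Keeping the structures of the saddle point and of the minima on both sides as B3LYP-D3(BJ)/def2-SVP gave them, the barrier in electronic energy above the separated molecules in the gas phase is 4.1 kcal/mol at B3LYP-D3(BJ)/def2-SVP, 19.1 kcal/mol at B3LYP/6-31G(d), 12.1 kcal/mol at ωB97X-D/6-311+G(d,p), 10.5 kcal/mol at ωB97X-D/def2-SVP and 13.9 kcal/mol at ωB97M-V/def2-TZVP. Each method can also be set against the level that made the geometry. In electronic energy in the gas phase, the change from B3LYP-D3(BJ)/def2-SVP to B3LYP/6-31G(d)//B3LYP-D3(BJ)/def2-SVP raises the barrier, counted from the separated molecules, by 15.0 kcal/mol. In electronic energy in the gas phase, the change from B3LYP-D3(BJ)/def2-SVP to ωB97X-D/6-311+G(d,p)//B3LYP-D3(BJ)/def2-SVP raises the barrier, counted from the separated molecules, by 8.0 kcal/mol. In electronic energy in the gas phase, the change from B3LYP-D3(BJ)/def2-SVP to ωB97X-D/def2-SVP//B3LYP-D3(BJ)/def2-SVP raises the barrier, counted from the separated molecules, by 6.4 kcal/mol.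

A continuum around the molecules is the last variation. At B3LYP-D3(BJ)/def2-SVP, in electronic energy, a conductor-like polarizable continuum model of acetonitrile in place of the gas phase raises the barrier, counted from the separated molecules, by 1.4 kcal/mol. At B3LYP-D3(BJ)/def2-SVP, in electronic energy, the SMD (solvation model based on density) continuum model of acetonitrile in place of the gas phase raises the barrier, counted from the separated molecules, by 1.1 kcal/mol. At B3LYP-D3(BJ)/def2-SVP, in electronic energy, a conductor-like polarizable continuum model of toluene in place of the gas phase moves the barrier, counted from the separated molecules, by 0.7 kcal/mol: the two values count as about the same.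

That leaves the place where the step leads. The path ends at a reaction energy of -61.5 kcal/mol at ωB97M-V/def2-TZVP//B3LYP-D3(BJ)/def2-SVP in the gas phase, in electronic energy, between the minima at the two ends of the path. The geometry's own level has a reaction energy of -64.0 kcal/mol at B3LYP-D3(BJ)/def2-SVP in the gas phase, in electronic energy, between the minima at the two ends of the path. The two sides stand at a reaction energy of -65.5 kcal/mol at ωB97M-V/def2-TZVP//B3LYP-D3(BJ)/def2-SVP in the gas phase, in electronic energy, between the separate, relaxed molecules of the two sides. The blind forecast of -45.0 kcal/mol for the reaction energy in electronic energy between the separate, relaxed molecules of the two sides at ωB97M-V/def2-TZVP//B3LYP-D3(BJ)/def2-SVP in the gas phase was 20.5 kcal/mol too high.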